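What could anyone know who held only the drawing? The forecaster had the structures, the bonds that change, the level and the medium. It lacked every number of the calculation, and a sceptic should keep that limit in view. The step as drawn is `C/[C:2]([N:5]=[N+:1]=[N-:4])=[N:8]\c1ccc(-c2ccoc2)cc1>>C[c:2]1[n:5][n:1][n:4][n:8]1-c1ccc(-c2ccoc2)cc1`. As drawn, from left to right, this step is an azide-tetrazole ring closure. On the left, C2 holds the methyl group, a double bond to N8, and the azide chain N5, N1, N4. N8 carries a benzene ring, and that ring carries a furan ring at its opposite end. One bond forms, N8-N4. Three further bonds change their order. The product has a five-membered ring of one carbon and four nitrogens.

Three questions need answers: how high the barrier stands, how long the new bond is at the transition state, and where that transition state lies along the path. The forecaster reasoned that the drawn arrangement across the carbon-nitrogen double bond would leave N8 poised for closure at little conformational cost. The forecaster pictured N8 as the nucleophilic end and N4 as the electrophilic partner. The forecaster inferred a figure for the barrier from the gain of the new ring. The forecaster reasoned that a concerted and exothermic closure should reach its transition state with the new bond still long against its final value and yet short of the contact in the reactant. The forecaster concluded that this would be a central transition state.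

Now the calculation. Does anything lie between the two ends of the path? The path runs in one stage, and the transition state has a single imaginary frequency of 261i cm-1. What about the energies? What follows is electronic energy at ωB97M-V/def2-TZVP on geometries from B3LYP-D3(BJ)/def2-SVP in the gas phase wherever nothing else is named, with each barrier counted from the minimum at the reactant end of the path. Between the two ends, the calculation finds a reaction energy of -18.2 kcal/mol in electronic energy between the minima at the two ends of the path at ωB97M-V/def2-TZVP//B3LYP-D3(BJ)/def2-SVP in the gas phase. That leaves the climb itself, and the closure meets a barrier in electronic energy above the minimum at the reactant end of the path at ωB97M-V/def2-TZVP//B3LYP-D3(BJ)/def2-SVP in the gas phase that comes to 14.8 kcal/mol. The blind forecast of 14.0 kcal/mol for the barrier in electronic energy above the minimum at the reactant end of the path at ωB97M-V/def2-TZVP//B3LYP-D3(BJ)/def2-SVP in the gas phase came out 0.8 kcal/mol too low, which counts as a hit.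

How long is the new bond at the saddle point, and how long does it end up? The optimised structures have N8-N4 measuring 1.36 Å at the product end of the path and N8-N4 measuring 2.17 Å at the transition state. The forecast of 1.98 Å for N8-N4 came out 0.19 Å too short.

A length alone leaves open how much bonding has developed, so the next thing to ask for is a bond order. Bond orders are Wiberg bond orders in the IAO basis and charges are IAO charges, at B3LYP-D3(BJ)/def2-SVP. The saddle point has a bond order of 0.33 for N8-N4 at the transition state, and N8-N4 has covered 24% of the way to its product bond order. For three of the other bonds in the forming ring, the same structure has a bond order of 1.15 for C2-N5, a bond order of 1.68 for N8-C2 and a bond order of 2.21 for N1-N4. Where, then, does this saddle point stand along the path? The blind forecast that the transition state would be central does not hold: this is an early transition state.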